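The question: what happens to the ring closure of an azide with a terminal alkyne when the difluoromethyl group on the alkyne is exchanged for a trifluoromethoxy group?

The difluoromethyl member is drawn as `COC(=O)[N:5]=[N+:3]=[N-:7].FC(F)C[C:6]#[CH:2]>>COC(=O)[n:5]1[n:3][n:7][c:6](CC(F)F)[cH:2]1`, the trifluoromethoxy member as `COC(=O)[N:5]=[N+:3]=[N-:7].FC(F)(F)OC[C:6]#[CH:2]>>COC(=O)[n:5]1[n:3][n:7][c:6](COC(F)(F)F)[cH:2]1`. The azide `COC(=O)[N:5]=[N+:3]=[N-:7]` is the same in both and carries the ester group directly on N5. The alkyne `[CH:2]#[C:6]CC(F)F` has a hydrogen on C2 and a methylene on C6. The changed group stands on that methylene, one atom away from C6. In the difluoromethyl member the methylene is bonded to a carbon of the group, and in the trifluoromethoxy member to its oxygen. Two bonds form, N5-C2 and N7-C6. The product is a five-membered ring.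

What does the exchange do to the barrier, and what does it do at each new bond? Here the level is ωB97M-V/def2-TZVP//B3LYP-D3(BJ)/def2-SVP in the gas phase, energies are told in electronic energy and a barrier is measured from the separated molecules, save where something else is named. In the calculation, from the difluoromethyl member to the trifluoromethoxy member the barrier in electronic energy above the separated molecules at ωB97M-V/def2-TZVP//B3LYP-D3(BJ)/def2-SVP in the gas phase goes down by 1.8 kcal/mol, from 20.8 kcal/mol to 19.0 kcal/mol.

Now the transition state of each member. By bond order is meant the Wiberg bond order in the IAO basis, by charge the IAO charge, at B3LYP-D3(BJ)/def2-SVP. The methylene with the changed group stands on C6, and the first bond to inspect is N7-C6, then N5-C2. How long are these two bonds in the difluoromethyl member, and which has come further? N5-C2 at the transition state of the difluoromethyl member, 2.18 Å, and N7-C6, 2.19 Å, are about the same, and at the transition state of the difluoromethyl member, N7-C6 and N5-C2 are about equally far along. The same two questions go to the trifluoromethoxy member. N7-C6 at the transition state of the trifluoromethoxy member, 2.21 Å, is longer than N5-C2, 2.17 Å, and at the transition state of the trifluoromethoxy member, N5-C2 and N7-C6 are about equally far along.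

Set side by side, the two members are about the same in the N5-C2 distance, the N7-C6 distance, the charge on N5, the charge on N7 and the charge on C2, all at the transition state. Still open is the charge on C6, the alkyne carbon that carries the methylene. The calculation shows C6 with a charge of -0.04 e at the transition state of the difluoromethyl member and C6 with a charge of -0.06 e at the transition state of the trifluoromethoxy member.

Where along the path does the transition state stand? The transition state is early in both members.

Where does the step end? The reaction energy in electronic energy between the separate, relaxed molecules of the two sides at ωB97M-V/def2-TZVP//B3LYP-D3(BJ)/def2-SVP in the gas phase for the difluoromethyl member, -68.3 kcal/mol, and that for the trifluoromethoxy member, -69.1 kcal/mol, are about the same.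

A second comparison of the two barriers closes the answer: the barrier in electronic energy above the separated molecules at B3LYP-D3(BJ)/def2-SVP in the gas phase for the trifluoromethoxy member, 12.2 kcal/mol, is lower than that for the difluoromethyl member, 13.6 kcal/mol.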